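Let us put the pair on the board. On the left we draw `CC[N:6]=[N+:7]=[N-:3].c1coc(C[C:1]#[CH:2])n1>>CC[n:6]1[n:7][n:3][c:1](Cc2ncco2)[cH:2]1`, and on the right `CC[N:6]=[N+:7]=[N-:3].FC(F)(F)OC[C:1]#[CH:2]>>CC[n:6]1[n:7][n:3][c:1](COC(F)(F)F)[cH:2]1`. Both start from the azide `CC[N:6]=[N+:7]=[N-:3]`, where N6 bears the ethyl group, N7 is the central nitrogen and N3 is the terminal one. The alkyne is `[CH:2]#[C:1]Cc1ncco1` on the left and `[CH:2]#[C:1]COC(F)(F)F` on the right. In each, C2 is the terminal carbon and carries a hydrogen, while C1 carries a methylene. Two bonds form, N6-C2 and N3-C1, and the atoms N6, N7, N3, C1 and C2 close a five-membered ring.

We have made one change, and it sits on that methylene. On the left the methylene holds an oxazole ring through the ring carbon that lies between the ring nitrogen and the ring oxygen. On the right it holds an oxygen, and that oxygen carries a carbon with three fluorines. The methylene is next to a reacting atom and takes part in no bond change itself, and the varied group stands one atom further off.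

From the drawing alone, the forecaster reasoned that any influence of the group would have to pass through the saturated methylene. The forecaster expected the trifluoromethoxy group to pull density off C1 and C2 by induction. It reasoned that this pull should help N3 engage C1. The forecaster assumed the oxazol-2-yl group would pull less strongly through the methylene. The forecaster thought the flat ring could recover some dispersion energy near the azide, and that this would offset part of the weaker pull. The forecaster concluded that the two barriers would land very close together.

The setting, unless another is named: electronic energy, ωB97M-V/def2-TZVP//B3LYP-D3(BJ)/def2-SVP, the gas phase, with a barrier measured from the separated molecules. The blind forecast that the two barriers would come out about the same does not hold: the barrier in electronic energy above the separated molecules at ωB97M-V/def2-TZVP//B3LYP-D3(BJ)/def2-SVP in the gas phase for the oxazol-2-yl member, 18.9 kcal/mol, is higher than that for the trifluoromethoxy member, 16.6 kcal/mol. As for the spacing, the blind forecast of 0.5 kcal/mol for the gap between the two barriers in electronic energy above the separated molecules at ωB97M-V/def2-TZVP//B3LYP-D3(BJ)/def2-SVP in the gas phase came out 1.8 kcal/mol too small. Read from one member across to the other, the barrier in electronic energy above the separated molecules at ωB97M-V/def2-TZVP//B3LYP-D3(BJ)/def2-SVP in the gas phase of the oxazol-2-yl member lies 2.3 kcal/mol above that of the trifluoromethoxy member.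

Now we look at each member's transition state. The bond orders are of Wiberg's kind, in the IAO basis and the charges are IAO charges, at B3LYP-D3(BJ)/def2-SVP. The group stands on the methylene beside C1. The bond to ask about is N3-C1, then N6-C2. N6-C2 and N3-C1 are about equally far along at the transition state of the oxazol-2-yl member, and N6-C2 and N3-C1 are about equally far along at the transition state of the trifluoromethoxy member. The transition state is early in both members. Across the pair, the two members are about the same in the mean share of their change in bond order that the two forming bonds have made, the charge on N6, the charge on N3 and the synchronicity, all at the transition state.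

What about the alkyne carbons themselves? The charge on C1 at the transition state of the trifluoromethoxy member, -0.07 e, is more negative than that at the transition state of the oxazol-2-yl member, -0.04 e. At the terminal carbon, the oxazol-2-yl member has a charge of -0.20 e on C2 at the transition state of the oxazol-2-yl member, beside a charge of -0.18 e on C2 at the transition state of the trifluoromethoxy member.

Where does the step end? The reaction energy in electronic energy between the separate, relaxed molecules of the two sides at ωB97M-V/def2-TZVP//B3LYP-D3(BJ)/def2-SVP in the gas phase for the trifluoromethoxy member, -78.7 kcal/mol, and that for the oxazol-2-yl member, -78.1 kcal/mol, are about the same. To finish, the barrier in electronic energy above the separated molecules at B3LYP-D3(BJ)/def2-SVP in the gas phase for the oxazol-2-yl member, 13.4 kcal/mol, is higher than that for the trifluoromethoxy member, 11.1 kcal/mol.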